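Student: When a paper quotes a barrier for this hydrogen shift, how far does the number depend on the level named beside it?

Tutor: Let us begin with the bonds. In `Cn1cn[cH:4][n:2]1` the hydrogen H4 is bonded to the ring carbon C4, and N2 is the ring nitrogen next to it, the one that is also joined to the nitrogen bearing the methyl group. To reach `CN1C=[N+]=[C-:4][NH:2]1`, C4-H4 breaks and N2-H4 forms. That is the whole list of bonds that change: one made, one broken, between two atoms that are direct neighbours in a five-membered ring. As drawn, the product leaves C4 with a formal negative charge and the nitrogen on its other side with a formal positive charge, while N2 now carries the hydrogen. The complete step is `Cn1cn[cH:4][n:2]1>>CN1C=[N+]=[C-:4][NH:2]1`.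

The saddle point and the minima on both sides of it were optimised at B3LYP-D3(BJ)/def2-SVP. Every other level is a single point on those same structures. Two questions are open, then. What does going from the level of the geometries to each of the others do to the barrier? And how high is the barrier at each of them?

Before any energy appears we need a convention: energies are given in electronic energy at B3LYP-D3(BJ)/def2-SVP in the gas phase, unless something else is named, and a barrier is counted from the minimum at the reactant end of the path.

Now the shifts, one level at a time. We start with the level whose name is that of the geometries with the dispersion term left off: in electronic energy in the gas phase, the change from B3LYP-D3(BJ)/def2-SVP to B3LYP/def2-SVP//B3LYP-D3(BJ)/def2-SVP moves the barrier, counted from the minimum at the reactant end of the path, by 0.2 kcal/mol, which counts as about the same. Next comes the level that has another name in both of its parts: in electronic energy in the gas phase, the change from B3LYP-D3(BJ)/def2-SVP to ωB97M-V/def2-TZVP//B3LYP-D3(BJ)/def2-SVP lowers the barrier, counted from the minimum at the reactant end of the path, by 2.7 kcal/mol.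

With the shifts told, the barriers themselves can stand side by side in that order of levels: keeping the structures of the saddle point and of the minima on both sides as B3LYP-D3(BJ)/def2-SVP gave them, the barrier in electronic energy above the minimum at the reactant end of the path in the gas phase is 86.5 kcal/mol at B3LYP-D3(BJ)/def2-SVP, 86.6 kcal/mol at B3LYP/def2-SVP and 83.7 kcal/mol at ωB97M-V/def2-TZVP.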